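`C/[N:8]=[N+:6](\C)[N-:3]C(=O)C(F)(F)F.Br[C:4]#[CH:2]>>C[N:8]1[N:6](C)[N:3](C(=O)C(F)(F)F)[CH:2]=[C:4]1Br`

`CN(C)C(=O)[N-:3]/[N+:6](C)=[N:8]/C.Br[C:4]#[CH:2]>>CN(C)C(=O)[N:3]1[N:6](C)[N:8](C)[C:4](Br)=[CH:2]1`

The pair shown is made of two reactions of a single class: from left to right as drawn, a 1,3-dipolar cycloaddition of an azimine to an alkyne each time.

The single change between the two structures is the group on N3: a trifluoroacetyl group in the trifluoroacetyl member, a dimethylcarbamoyl group in the dimethylcarbamoyl member. Two molecules stand on the left-hand side of each reaction. The azimine is an open chain of three nitrogens, N8, N6 and N3, with a methyl group on N8, another on N6, a double bond N8-N6, a formal plus charge on N6 and a formal minus charge on N3. The alkyne carries bromine on C4 and hydrogen on C2. One molecule stands on the right-hand side: a five-membered ring of N8, N6, N3, C2 and C4, with no formal charges. In both members, N8-C4 forms and N3-C2 forms, and no bond is lost outright. N8-N6 drops to a single bond, and C4-C2, a triple bond on the left, is a double bond on the right. The changed group is bound directly to N3 on both sides: to the negative end of the chain on the left, to a ring atom on the right. The part that differs, three fluorines on a carbon or two methyl groups on a nitrogen, lies beyond the group's carbonyl carbon.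

Lower means more negative or less positive, and a lower member is named only where the two differ by more than 1.0 kcal/mol; one definition serves both members: right-hand side less left-hand side, taken between the separate, relaxed molecules of the two sides; the four reaction energies are electronic energies, computed for the gas phase; at neither level is a structure relaxed again: reactants and products stand as optimised at B3LYP-D3(BJ)/def2-SVP.

At B3LYP-D3(BJ)/def2-SVP the reaction energy of the trifluoroacetyl member is -69.0 kcal/mol and that of the dimethylcarbamoyl member -63.1 kcal/mol: a difference of 5.9 kcal/mol, and the trifluoroacetyl member lies lower.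

The trifluoroacetyl member's reaction energy at ωB97M-V/def2-TZVP amounts to -66.3 kcal/mol, the dimethylcarbamoyl member's to -63.5 kcal/mol: the trifluoroacetyl member is lower in reaction energy by 2.8 kcal/mol.

The dimethylcarbamoyl member's reaction energy less the trifluoroacetyl member's equals the energy of an exchange on paper, in which the dimethylcarbamoyl member's reaction runs forwards and the trifluoroacetyl member's backwards.

On going from B3LYP-D3(BJ)/def2-SVP to ωB97M-V/def2-TZVP the reaction energy of the trifluoroacetyl member shifts by +2.7 kcal/mol, the one of the dimethylcarbamoyl member by -0.4 kcal/mol; the difference reads +5.9 kcal/mol at B3LYP-D3(BJ)/def2-SVP and +2.8 kcal/mol at ωB97M-V/def2-TZVP and so changes by 3.1 kcal/mol.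

For 570 pairs from 377 reactions of the class, signs aside, the median is 1.6 kcal/mol for a reaction energy's shift and 1.1 kcal/mol for a difference's change, and 2.0 kcal/mol bounds the change in eight pairs out of ten; a lower member is named at B3LYP-D3(BJ)/def2-SVP in 447 pairs; at ωB97M-V/def2-TZVP that member stays lower in 417, gives way in 1, and the call is too close in 29; this pair is part of that count.

For a pair of the class that was not counted, take the difference at ωB97M-V/def2-TZVP to be its value at B3LYP-D3(BJ)/def2-SVP: within 2.0 kcal/mol of that value eight times out of ten; the ranking is kept in 417 of 447 ranked pairs; for a single reaction energy the median shift is 1.6 kcal/mol, above the difference's 1.1 kcal/mol yet under two times that; whether either level is right in itself, these counts do not say.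

For this pair the rule is off by 3.1 kcal/mol, a miss outside the 2.0 kcal/mol that covers eight pairs in ten; at B3LYP-D3(BJ)/def2-SVP as at ωB97M-V/def2-TZVP, the lower reaction energy belongs to the trifluoroacetyl member.

How often such an estimate holds was counted on some computed cases of the class; for further cases it may hold less often.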